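`C[C:9](=O)[O:4]/[CH:5]=[N:2]/c1ccc(C(F)(F)F)cc1`

Look at the groups around the reacting atoms and you find an acetyl group on O4, one hydrogen on C5 and an aryl group on N2, in the reaction as drawn: `C[C:9](=O)[O:4]/[CH:5]=[N:2]/c1ccc(C(F)(F)F)cc1>>C[C:9](=O)[N:2](c1ccc(C(F)(F)F)cc1)[CH:5]=[O:4]`. As drawn, from left to right, this step is a Mumm rearrangement.

What is the reactant, then? You have a chain of three atoms, O4, C5 and N2, capped at one end by the acetyl carbon C9 and at the other by the aryl group. C9 carries a methyl group and a carbonyl oxygen, and its third neighbour is O4. O4 joins C5 through a single bond, and C5 joins N2 through a double bond. The aryl group is a six-membered benzene ring with a trifluoromethyl group para to N2.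

Which bonds have to change? Four of them, among those four labelled atoms. N2-C9 forms. O4-C9 breaks. C5-O4 rises to a double bond, and C5-N2 drops to a single bond. Notice what this does to C5: it has O4 and N2 as neighbours on both sides of the arrow. The atom that changes partners is C9, which trades O4 for N2.

And what do you have in the product? N2 now bears three carbon groups: the acetyl group, the aryl group and a formyl group, whose carbon is C5, still with its one hydrogen, and whose carbonyl oxygen is O4. What stays untouched? The methyl group, the carbonyl oxygen on C9 and the trifluoromethyl-bearing ring appear unchanged on both sides.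

Counted from the reactant at its lowest located minimum: electronic energies, gas phase, geometries from B3LYP-D3(BJ)/def2-SVP throughout. This step's barrier is 22.5 kcal/mol at B3LYP-D3(BJ)/def2-SVP and 22.2 kcal/mol at B3LYP-D3(BJ)/def2-TZVP: it moves by -0.3 kcal/mol. Of its class 39 steps are computed alike: for them that move has a median of 0.0 kcal/mol, and eight of ten lie between -0.5 kcal/mol and +0.5 kcal/mol: this step lies inside that span. A small median move, 0.0 kcal/mol: on a next step of this class computed alike allow for 0.5 kcal/mol around the barrier at B3LYP-D3(BJ)/def2-SVP with the median added: so near the sum came to the barrier at B3LYP-D3(BJ)/def2-TZVP in eight of ten or more of these steps. On this step itself 22.5 kcal/mol with the median added gives 22.5 kcal/mol, 0.3 kcal/mol from the 22.2 kcal/mol at B3LYP-D3(BJ)/def2-TZVP: within that allowance.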